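`C/[N:8]=[N+:7](\C)[N-:9]C.FC(F)(F)[C:6]#[CH:2]>>C[N:8]1[N:7](C)[N:9](C)[C:6](C(F)(F)F)=[CH:2]1`

`C/[N:8]=[N+:7](\C)[N-:9]C.Cl[C:6]#[CH:2]>>C[N:8]1[N:7](C)[N:9](C)[C:6](Cl)=[CH:2]1`

Each of the two reactions drawn here, read from left to right, is a 1,3-dipolar cycloaddition of an azimine to an alkyne.

The single change between the two structures sits on C6 of the alkyne: the trifluoromethyl member carries a trifluoromethyl group there, the chloro member a chlorine atom. Everything else is shared. The partner in both reactions is the azimine, an open chain of three nitrogens, N8, N7 and N9, each with a methyl group. As drawn, N8-N7 is a double bond and N7-N9 a single bond, with the formal plus charge on N7 and the formal minus charge on N9. The alkyne is a terminal one: C2 holds a hydrogen and is joined to C6 by a triple bond.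

Two bonds form in both reactions: N8-C2 forms and N9-C6 forms. No bond breaks in the drawing. N8-N7 drops to a single bond, and the triple bond C2-C6 becomes a double bond. The changed group stands directly on C6, a reacting atom that gains one of the new bonds. Each product is a neutral ring of five atoms, N8, N7, N9, C6 and C2, with a methyl group on every nitrogen, a hydrogen on C2, and the changed group still on C6.

For either member a barrier is the height above the separated molecules; no lower barrier is named where the two lie within 1.0 kcal/mol; both kinds of energy rest on the geometries computed at B3LYP-D3(BJ)/def2-SVP, and the harmonic frequencies are computed there too; the level and the medium stay the same throughout: B3LYP-D3(BJ)/def2-SVP, in the gas phase; a free energy here means 298.15 K and an ideal gas at 1 atm for every molecule; the free energy, unlike the electronic energy, counts that two separate molecules give up free motion to reach one saddle point.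

The barriers in electronic energy are 14.3 kcal/mol for the trifluoromethyl member and 20.3 kcal/mol for the chloro member; between the two lies a gap of 6.0 kcal/mol, the trifluoromethyl member being the lower.

In free energy the barrier is 27.0 kcal/mol for the trifluoromethyl member and 31.7 kcal/mol for the chloro member, a gap of 4.7 kcal/mol with the trifluoromethyl member as the lower.

With the change of the kind of energy the trifluoromethyl member's barrier moves by +12.7 kcal/mol and the chloro member's by +11.4 kcal/mol; taken as the chloro member's barrier less the trifluoromethyl member's, the gap is +6.0 kcal/mol in electronic energy and +4.7 kcal/mol in free energy, a move of 1.3 kcal/mol.

Among 532 counted pairs that 359 reactions of the class form, barriers move by 13.1 kcal/mol in the median, gaps by 0.5 kcal/mol, each taken without its sign; in eight of ten pairs the gap moves by 1.0 kcal/mol at most; counted over the 355 pairs whose gap is called in electronic energy: the same order in free energy in 315, the other order in 1, too close to call in 39; this pair is among those counted.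

Turning to a further pair of the class, the gap in electronic energy carries over to free energy as it is, within 1.0 kcal/mol in eight cases of ten; against a gap's 0.5 kcal/mol, a barrier's own median move is 13.1 kcal/mol: twice as much or more; what is counted is what the change of the kind of energy does to a pair's gap, not the error of the harmonic treatment.

The gap of this pair moves by 1.3 kcal/mol, which lies beyond the 1.0 kcal/mol that covers eight cases of ten; the pair's order holds: the trifluoromethyl member has the lower barrier in electronic energy and in free energy.

How often such an estimate holds was counted on some computed cases of the class; for further cases it may hold less often.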